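Picture a forecaster who is handed this step and nothing else: `COC(=O)[N-:5]/[N+:3](C)=[N:2]/C.c1csc([C:8]#[CH:4])c1>>COC(=O)[N:5]1[N:3](C)[N:2](C)[C:8](c2cccs2)=[CH:4]1`. Its first thought would be that a chain of three nitrogens with a formal positive charge in the middle should react readily with an alkyne. As drawn, from left to right, this step is a 1,3-dipolar cycloaddition of an azimine to an alkyne. Partner A is `C/[N:2]=[N+:3](\C)[N-:5]C(=O)OC`, which bears N2, N3 and N5, and partner B is `[CH:4]#[C:8]c1cccs1`, which bears C4 and C8.

Let me walk you through what the drawing itself tells you. Which atoms carry what? In partner A, N5 carries the formal negative charge and the methoxycarbonyl group, N3 carries the formal positive charge and one methyl group, and N2 carries the other methyl group. In partner B, C8 carries the thiophene ring and C4 carries only its hydrogen. Which bonds must form? Two of them, N2-C8 and N5-C4, and these close a ring of five atoms. In the drawn product N2-N3 drops to a single bond. The triple bond of partner B is drawn there as a double bond.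

What would you do next with nothing but these structures? The forecaster reasoned that the methoxycarbonyl group would temper N5 and that N5 would still be the more nucleophilic end. It reasoned that the thiophene ring would make C8 the more electron-rich carbon and that C4 would be the more electrophilic and accessible one, but it was probably mistaken about C8, since a thiophene ring tends to give electron density to the far carbon, C4. It expected N5-C4 to be the shorter contact at the transition state, and it expected N2-C8 to be the longer one. The forecaster reasoned that a reactive partner A and a strongly exothermic step should keep the barrier down. The transition state should be early, with both forming bonds still long.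

Now turn to the calculation. Before you see an energy, you need its terms: unless something else is named, an energy here is an electronic energy at PBE0-D3(BJ)/def2-TZVP on geometries from B3LYP-D3(BJ)/def2-SVP in the gas phase, and a barrier is counted from the separated molecules. What does the path look like from end to end? The path has a single stage. Across the whole step the calculation gives a reaction energy in electronic energy between the separate, relaxed molecules of the two sides at PBE0-D3(BJ)/def2-TZVP//B3LYP-D3(BJ)/def2-SVP in the gas phase that comes to -66.2 kcal/mol.

What does it take to bring the partners to the saddle point? The 11.1 kcal/mol of electronic energy to distort partner A, the 9.2 kcal/mol of electronic energy to distort partner B and the electronic interaction energy of -16.0 kcal/mol between them add up to the barrier of 4.3 kcal/mol in electronic energy above the separated molecules at B3LYP-D3(BJ)/def2-SVP in the gas phase. The electronic distortion energy of partner B at B3LYP-D3(BJ)/def2-SVP in the gas phase, 9.2 kcal/mol, is smaller than that of partner A, 11.1 kcal/mol. And how high does the barrier come out? The barrier in electronic energy above the separated molecules in the gas phase, always with the saddle point and the minima on both sides as optimised at B3LYP-D3(BJ)/def2-SVP, comes to 4.3 kcal/mol at B3LYP-D3(BJ)/def2-SVP, 9.7 kcal/mol at B3LYP-D3(BJ)/def2-TZVP, 3.0 kcal/mol at PBE0-D3(BJ)/def2-SVP, 10.5 kcal/mol at ωB97X-D/6-311+G(d,p) and 7.9 kcal/mol at PBE0-D3(BJ)/def2-TZVP. The blind forecast of 12.0 kcal/mol for the barrier in electronic energy above the separated molecules at PBE0-D3(BJ)/def2-TZVP//B3LYP-D3(BJ)/def2-SVP in the gas phase lies 4.1 kcal/mol over the calculated value.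

Now for the geometry. The optimised saddle point has an N2-C8 distance of 2.28 Å at the transition state. The forecast of 2.40 Å for N2-C8 is 0.12 Å longer than the calculated value and counts as a hit. Turn to the other forming bond, where the same structure has an N5-C4 distance of 2.04 Å. The forecast of 2.20 Å for N5-C4 is 0.16 Å longer than the calculated value.

One more convention comes next: the charges are IAO charges and the bond orders are of Wiberg's kind, in the IAO basis, at B3LYP-D3(BJ)/def2-SVP. How much charge has crossed between the partners? Partner A has given up 0.05 e of charge at the transition state, and partner B has taken up 0.05 e of charge at the transition state. What about the bonds themselves? The forming ones stand at a bond order of 0.27 for N2-C8 at the transition state and a bond order of 0.38 for N5-C4. Inside the partners you find a bond order of 1.39 for N2-N3, a bond order of 1.20 for N3-N5 and a bond order of 2.40 for C8-C4. How far along is that for the new bonds? N2-C8 stands at 26% of its change in bond order, and N5-C4 stands at 35% of its change in bond order. The two forming bonds have made 30% of their change in bond order on average. The blind forecast that the transition state would be early holds: the transition state is early.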